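What happens to the barrier for adding an aldehyde across a methoxy-substituted cyclopentadiene when the fluorine on the aldehyde's side chain gives way to a difluoromethyl group?

The fluoro member is drawn as `CO[C:1]1=[CH:5][CH:9]=[CH:4]C1.FC[CH:2]=[O:7]>>CO[C@:1]12C[C@H:4]([CH:9]=[CH:5]1)[O:7][C@H:2]2CF`. The ring diene `CO[C:1]1=[CH:5][CH:9]=[CH:4]C1` carries its methoxy group on C1, one end of the diene, and C4 is the other end. The aldehyde `[O:7]=[CH:2]CF` has its carbonyl in C2 and O7, and the carbon next to C2 is a methylene bearing one fluorine. In the difluoromethyl member the aldehyde is `[O:7]=[CH:2]CC(F)F`: a methylene again stands next to C2, and it bears a difluoromethyl group in the place of that fluorine. The change thus sits on the carbon next to C2, an atom that gains no bond itself. Two bonds form in each member, C1-C2 and C4-O7, while C2-O7, C1-C5 and C4-C9 drop to single bonds and C5-C9 rises to a double bond.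

The forecaster reasoned that the aldehyde would accept electron density from the diene. The forecaster thought a carbonyl depleted of more electron density should give the lower barrier. The forecaster argued that fluorines on the side chain should withdraw electron density through the bonds, and that two would withdraw more strongly than one. It reasoned, mistakenly, that the difluoromethyl group should make C2 the better acceptor, when in fact that group, with its fluorines a bond further away, withdraws less from C2 than the fluorine it replaces. The forecaster judged that the intervening methylene would weaken this supposed advantage. The forecaster expected the difluoromethyl member to have the lower barrier, and it guessed a figure for the gap.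

Here the level is ωB97M-V/def2-TZVP//B3LYP-D3(BJ)/def2-SVP in the gas phase, energies are told in electronic energy and a barrier is measured from the separated molecules, save where something else is named. The members are compared by their exo transition states, and the endo ones are left out. The blind forecast that the difluoromethyl member would have the lower barrier does not hold: the barrier in electronic energy above the separated molecules at ωB97M-V/def2-TZVP//B3LYP-D3(BJ)/def2-SVP in the gas phase for the fluoro member, 21.6 kcal/mol, is lower than that for the difluoromethyl member, 22.8 kcal/mol. On the size of the gap, the blind forecast of 1.5 kcal/mol for the gap by which the difluoromethyl member would lie below the other, both barriers taken in electronic energy above the separated molecules at ωB97M-V/def2-TZVP//B3LYP-D3(BJ)/def2-SVP in the gas phase, came out 2.7 kcal/mol too large. Read from the fluoro member to the other, the barrier in electronic energy above the separated molecules at ωB97M-V/def2-TZVP//B3LYP-D3(BJ)/def2-SVP in the gas phase of the difluoromethyl member lies 1.2 kcal/mol above that of the fluoro member.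

What do the transition states of the two members look like? C2 stands nearest the change. The bond to ask about next is C1-C2, which ties C2 to the carbon bearing the methoxy group. Then comes C4-O7, at the other end of the diene, and then the charges on these four atoms. The bond orders are of Wiberg's kind, in the IAO basis and the charges are IAO charges, at B3LYP-D3(BJ)/def2-SVP. Bond by bond and atom by atom, the two members are about the same in the share of its change in bond order that C1-C2 has made, the share of its change in bond order that C4-O7 has made, the charge on C1, the charge on C4, the charge on C2 and the charge on O7, all at the transition state. Along the path, the transition state is central in both members.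

The step ends in the bridged product `CO[C@@]12C=C[C@@H](C1)O[C@H]2CF` of the fluoro member and `CO[C@]12C=C[C@H](C1)O[C@@H]2CC(F)F` of the difluoromethyl member. For the energy of this step, the reaction energy in electronic energy between the separate, relaxed molecules of the two sides at ωB97M-V/def2-TZVP//B3LYP-D3(BJ)/def2-SVP in the gas phase for the fluoro member, -11.0 kcal/mol, and that for the difluoromethyl member, -10.9 kcal/mol, are about the same. The last comparison comes from the method behind the geometries: the barrier in electronic energy above the separated molecules at B3LYP-D3(BJ)/def2-SVP in the gas phase for the fluoro member, 16.6 kcal/mol, is lower than that for the difluoromethyl member, 18.6 kcal/mol.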